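Left side first: `c1cc(-c2ccoc2)[c:1]([N:8]=[N+:2]=[N-:3])[n:5]c1`. It is a pyridine ring with an azide group on C1, the ring carbon bonded to the ring nitrogen N5. The azide chain runs N8, N2, N3, with N8 bonded to C1, a formal plus on N2 and a formal minus on N3. The other ring neighbour of C1 carries a furan ring, attached through a furan carbon that has no bond to the furan oxygen. Right side: `c1cc(-c2ccoc2)[c:1]2[n:8][n:2][n:3][n:5]2c1`. As drawn, from left to right, this step is an azide-tetrazole ring closure.

The one new bond is N5-N3, which joins the end of the azide chain to the ring nitrogen. No bond is lost in the drawing, and no atom leaves, so the two sides are isomers. The product is a fused bicycle: a five-membered ring of one carbon and four nitrogens shares an edge with a six-membered ring. The new ring runs C1, N8, N2, N3, N5, and C1 and N5 are the shared atoms. N5 ends up bonded to C1, to N3 and to its other ring carbon. C1-N8, single on the left, rises to a double bond, and N8-N2, double on the left, drops to a single bond, once the right side is written with localised bonds. The formal charges on N2 and N3 are gone on the right.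

All energies are electronic energies in the gas phase; reaction energies are differences between the reactant and the product, each at its lowest located minimum; both levels are run on one set of geometries, from B3LYP-D3(BJ)/def2-SVP. For this step the calculation gives a reaction energy of -1.9 kcal/mol at B3LYP/def2-SVP and of -2.3 kcal/mol at B3LYP-D3(BJ)/def2-SVP; that is a shift of -0.4 kcal/mol. Within the class, over 401 counted steps, the median shift is -0.8 kcal/mol and eight of ten fall between -1.2 kcal/mol and -0.3 kcal/mol; among those counted, this step lies inside that span. On a further step of the class, the class's rule gives that step's reaction energy at B3LYP-D3(BJ)/def2-SVP as the one at B3LYP/def2-SVP less 0.8 kcal/mol, allowing 0.5 kcal/mol (how far that span reaches from its median); that margin is on the change of level alone. Worked on this step, -1.9 kcal/mol less 0.8 kcal/mol makes -2.7 kcal/mol; at B3LYP-D3(BJ)/def2-SVP the calculation gives -2.3 kcal/mol, a gap of 0.4 kcal/mol, inside the margin.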